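`N[C:3]1=[C:9](N)C[CH2:8][C:7]1=O`

Student: If a paper quotes a barrier for this ring contraction, how much does the number depend on the level that was chosen?

Tutor: Begin with the ring of atoms in which the bonds change. At the saddle point the reacting atoms C3, C9, C8 and C7 form a ring of four atoms. To see where these atoms come from, read the reactant `N[C:3]1=[C:9](N)C[CH2:8][C:7]1=O`. It is a five-membered carbocycle. C7 is the carbonyl carbon, C3 and C9 are joined by the double bond and each carries an amino group, and C8 is the methylene carbon next to the carbonyl group.

Now read the product `N[C:3](=[C:7]=O)[C:9]1(N)C[CH2:8]1`. C8 has left the carbonyl carbon and sits on C9 instead. In terms of bonds, C8-C7 breaks and C8-C9 forms. The methylene carbon therefore migrates across the four reacting atoms. The bond C3-C9 drops to a single bond, and C7-C3 rises to a double bond. What remains is a three-membered carbocycle that holds C9 and C8, with C3 outside it as part of a chain of two cumulated double bonds ending at oxygen.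

One bond made, one bond broken, two bonds changed in order: how high is the climb to such a saddle point? And how does the number move when the same structures are handed to another level?

Before any energy you need the convention: barriers are counted from the minimum at the reactant end of the path; unless something else is named they are given in electronic energy, in the gas phase, at B3LYP-D3(BJ)/def2-SVP. The saddle point and the minima on both sides of it were optimised at that level, and every other level is a single point on those structures.

With that settled, the step has a barrier in electronic energy above the minimum at the reactant end of the path at B3LYP-D3(BJ)/def2-SVP in the gas phase that comes to 78.8 kcal/mol. Taking the dispersion term away, the same step shows a barrier in electronic energy above the minimum at the reactant end of the path at B3LYP/def2-SVP//B3LYP-D3(BJ)/def2-SVP in the gas phase that comes to 78.4 kcal/mol. The next level in line yields a barrier in electronic energy above the minimum at the reactant end of the path at M06-2X/def2-TZVP//B3LYP-D3(BJ)/def2-SVP in the gas phase that comes to 78.9 kcal/mol. The remaining level assigns the migration a barrier in electronic energy above the minimum at the reactant end of the path at ωB97M-V/def2-TZVP//B3LYP-D3(BJ)/def2-SVP in the gas phase that comes to 79.8 kcal/mol.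

What about the two ends of the path? At the level of the geometries the calculation finds a reaction energy of 53.8 kcal/mol in electronic energy between the minima at the two ends of the path at B3LYP-D3(BJ)/def2-SVP in the gas phase. Stripped of the dispersion term, the result is a reaction energy of 53.4 kcal/mol in electronic energy between the minima at the two ends of the path at B3LYP/def2-SVP//B3LYP-D3(BJ)/def2-SVP in the gas phase. Then comes a reaction energy of 48.7 kcal/mol in electronic energy between the minima at the two ends of the path at M06-2X/def2-TZVP//B3LYP-D3(BJ)/def2-SVP in the gas phase. The list closes with a reaction energy of 51.3 kcal/mol in electronic energy between the minima at the two ends of the path at ωB97M-V/def2-TZVP//B3LYP-D3(BJ)/def2-SVP in the gas phase.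

Now your question proper, the shifts of the barrier. As for dispersion, at B3LYP-D3(BJ)/def2-SVP, in electronic energy, the D3(BJ) dispersion term moves the barrier, counted from the minimum at the reactant end of the path, by 0.4 kcal/mol, which counts as about the same. Set against B3LYP-D3(BJ)/def2-SVP, M06-2X/def2-TZVP//B3LYP-D3(BJ)/def2-SVP moves the barrier, counted from the minimum at the reactant end of the path, by 0.1 kcal/mol, which counts as about the same, both in electronic energy in the gas phase. Set against B3LYP-D3(BJ)/def2-SVP, ωB97M-V/def2-TZVP//B3LYP-D3(BJ)/def2-SVP moves the barrier, counted from the minimum at the reactant end of the path, by 1.0 kcal/mol, which counts as about the same, both in electronic energy in the gas phase.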